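`O=c1o[cH:5][cH:2][cH:9][c:6]1F.[CH:3]#[CH:4]>>O=C1O[C@H:5]2[CH:2]=[CH:9][C@:6]1(F)[CH:3]=[CH:4]2`

`O=c1o[cH:5][cH:2][cH:9][c:6]1F.O=[N+]([O-])c1ccc([C:3]#[CH:4])cc1>>O=C1O[C@@H:5]2[CH:2]=[CH:9][C@@:6]1(F)[C:3](c1ccc([N+](=O)[O-])cc1)=[CH:4]2`

The two reactions shown share their class: either one, taken from left to right as drawn, is a Diels-Alder reaction of a 2-pyrone with an alkyne.

One swap separates the two: the hydrogen on C3 in the hydrogen member is a 4-nitrophenyl group in the 4-nitrophenyl member. Left-hand side of each: a pyrone ring with fluorine on C6, next to the carbonyl carbon, plus an alkyne whose triple bond joins C3 and C4. In the hydrogen member that alkyne has a hydrogen on each end; in the 4-nitrophenyl member C4 has the hydrogen and C3 has the aryl group. Right-hand side of each: one bicyclic molecule with C5 and C6 as bridgeheads. Three bridges link them: C2 and C9, then C3 and C4, then the ring oxygen with the carbonyl carbon.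

Bond changes, the same for both members. C6-C3 forms and C5-C4 forms, two new single bonds. C2-C5 drops to a single bond, and so does C6-C9. C9-C2 rises to a double bond. C3-C4 drops from triple to double.

The changed group sits directly on C3, an atom whose bonds change. On the left-hand side C3 is an alkyne carbon; on the right-hand side it is a bridge carbon bonded to C6 and double-bonded to C4. The nitro group lies further off, across the benzene ring.

Lower means more negative or less positive, and a lower member is named only where the two differ by more than 1.0 kcal/mol; the structures of reactants and products were optimised once, at B3LYP-D3(BJ)/def2-SVP, and both levels use them; the four reaction energies are electronic energies, computed for the gas phase; one definition serves both members: right-hand side less left-hand side, taken between the separate, relaxed molecules of the two sides.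

At B3LYP/def2-SVP the hydrogen member shows a reaction energy of -32.7 kcal/mol, the 4-nitrophenyl member one of -28.3 kcal/mol: a difference of 4.4 kcal/mol, and the hydrogen member lies lower.

At B3LYP-D3(BJ)/def2-SVP, -38.7 kcal/mol is computed as the reaction energy of the hydrogen member, -37.4 kcal/mol as that of the 4-nitrophenyl member; the two differ by 1.3 kcal/mol, with the hydrogen member the lower.

The difference, the 4-nitrophenyl member's reaction energy less the hydrogen member's, is what a formal exchange would cost or give: the 4-nitrophenyl member's reaction forwards together with the hydrogen member's backwards.

The hydrogen member's reaction energy shifts by -6.0 kcal/mol between B3LYP/def2-SVP and B3LYP-D3(BJ)/def2-SVP; the 4-nitrophenyl member's shifts by -9.1 kcal/mol; the difference reads +4.4 kcal/mol at B3LYP/def2-SVP and +1.3 kcal/mol at B3LYP-D3(BJ)/def2-SVP and so changes by 3.1 kcal/mol.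

For this class the count runs over 533 pairs, which draw on 315 reactions: 1.1 kcal/mol is the median size of a difference's change, 8.9 kcal/mol that of a reaction energy's shift; in eight pairs out of ten the change is 2.3 kcal/mol or less; of 419 pairs with a lower member at B3LYP/def2-SVP, that member is still the lower at B3LYP-D3(BJ)/def2-SVP in 364, the other one in 4, and the call is too close in 51; that count includes this pair.

In the case of one more pair from this class, the difference at B3LYP/def2-SVP serves as the estimate at B3LYP-D3(BJ)/def2-SVP, to within 2.3 kcal/mol eight times out of ten; the lower member stays the lower in 364 of 419 pairs that can be ranked; the 1.1 kcal/mol of a difference compares with 8.9 kcal/mol for a reaction energy on its own: at least double; the counts compare one setting with the other and give no verdict on either level.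

For this pair the rule is off by 3.1 kcal/mol, a miss outside the 2.3 kcal/mol that covers eight pairs in ten; and the hydrogen member keeps the lower reaction energy from B3LYP/def2-SVP to B3LYP-D3(BJ)/def2-SVP.

How often such an estimate holds was counted on some computed cases of the class; for further cases it may hold less often.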